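Reacting atoms as drawn in `C[C:11]1=[C:10](C(F)(F)F)[C@@:5]2(Cl)[C:7](=O)[O:9][C@@H:6]1[CH:4]=[CH:1]2`: C5 carries a chlorine and is also bonded to C1, C10 and the carbonyl carbon C7, while C6 carries one hydrogen and is also bonded to C4, C11 and the ester oxygen O9. Next door, C10 carries the trifluoromethyl group and C11 a methyl group. The right-hand side as drawn is `O=[C:7]=[O:9]` and `C[c:11]1[cH:6][cH:4][cH:1][c:5](Cl)[c:10]1C(F)(F)F`.

The step drawn here, read from left to right, is a retro-Diels-Alder loss of carbon dioxide from the bicyclic adduct of a 2-pyrone and an alkyne.

The reactant is one bicycle with C5 and C6 as its bridgeheads. Three two-atom bridges join them: C10-C11, drawn double; C1-C4, drawn double; and the ester bridge C7-O9, with C7 also carrying the carbonyl oxygen. The product side has two separate molecules. One is carbon dioxide, made of C7, O9 and the carbonyl oxygen. The other is a trisubstituted benzene whose ring is made of the six carbons C5, C1, C4, C6, C11 and C10.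

Two bonds break: C5-C7 and C6-O9. No bond forms between atoms that were apart in the reactant. O9-C7 rises to a double bond. C5-C1, C5-C10, C4-C6 and C6-C11 gain double-bond character as bonds of the benzene ring. C1-C4 and C10-C11, drawn double in the reactant, stand as ring bonds of the benzene on the product side. C5 and C6 each have four neighbours in the reactant and three in the benzene.

The geometries come from B3LYP-D3(BJ)/def2-SVP and stay the same at both levels; a reaction energy is the difference between the separate, relaxed molecules of the two sides; all energies are electronic energies in the gas phase. At M06-2X/def2-TZVP this step's reaction energy is -48.2 kcal/mol; at ωB97M-V/def2-TZVP it is -45.0 kcal/mol: a shift of +3.2 kcal/mol. In this class, with 367 steps counted, shifts run from +2.4 kcal/mol to +3.2 kcal/mol in eight cases of ten, with a median of +2.7 kcal/mol; among those counted, this step lies at the upper end of that span. Given a further step of the class, the reaction energy at ωB97M-V/def2-TZVP is estimated as the one at M06-2X/def2-TZVP plus 2.7 kcal/mol; the margin is 0.5 kcal/mol (how far the span above reaches from its median); what the margin covers is the shift's spread among the counted steps, not the error of either level. Worked on this step, -48.2 kcal/mol plus 2.7 kcal/mol makes -45.5 kcal/mol; the value computed at ωB97M-V/def2-TZVP is -45.0 kcal/mol; the difference, 0.5 kcal/mol, is inside the margin.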